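`CC[C:5]1=[CH:7][CH:2]=[CH:3]C1.O=C[C:1](Br)=[CH2:6]`

Look at the ring of atoms in which the bonds change: at the saddle point the reacting atoms C1, C6, C5, C7, C2 and C3 form a ring of six. Where do they come from? Four belong to the diene `CC[C:5]1=[CH:7][CH:2]=[CH:3]C1`, which carries an ethyl group on C5. Two belong to `[CH2:6]=[C:1](Br)C=O`, in which C1 bears both the bromine and the aldehyde group and C6 is the methylene end. With labels, the whole step is `CC[C:5]1=[CH:7][CH:2]=[CH:3]C1.O=C[C:1](Br)=[CH2:6]>>CC[C@@:5]12C[C@@H:3]([CH:2]=[CH:7]1)[C@:1](Br)(C=O)[CH2:6]2`.

Now read the changes off the drawing with me. C5-C6 forms, and C3-C1 forms. C7-C2 rises to a double bond. C5-C7 drops to a single bond, C2-C3 drops to a single bond, and C6-C1 drops to a single bond. The product is the bicycle `CC[C@]12C=C[C@H](C1)[C@](Br)(C=O)C2`. The transition state is exo, with the diene s-cis.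

The saddle point and the minima on both sides were optimised at B3LYP-D3(BJ)/def2-SVP; every other level here is a single point on those geometries. What do you want to know? How high is the barrier at the geometry's own level? What do the other levels give for it? And how much energy does the step give back at each?

You need a convention before any number: energies are given in electronic energy at B3LYP-D3(BJ)/def2-SVP in the gas phase, unless something else is named, and a barrier is counted from the separated molecules.

Take the barriers first. As the calculation has it, with the saddle point and the minima on both sides kept as optimised at B3LYP-D3(BJ)/def2-SVP, the barrier in electronic energy above the separated molecules in the gas phase comes to 3.8 kcal/mol at B3LYP-D3(BJ)/def2-SVP, 14.5 kcal/mol at B3LYP/6-31G(d) and 3.1 kcal/mol at B3LYP-D3(BJ)/6-31G(d).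

And the reaction energies? The geometry's own level yields a reaction energy of -28.9 kcal/mol in electronic energy between the separate, relaxed molecules of the two sides at B3LYP-D3(BJ)/def2-SVP in the gas phase. Next comes a reaction energy of -18.5 kcal/mol in electronic energy between the separate, relaxed molecules of the two sides at B3LYP/6-31G(d)//B3LYP-D3(BJ)/def2-SVP in the gas phase. The third level returns a reaction energy of -29.5 kcal/mol in electronic energy between the separate, relaxed molecules of the two sides at B3LYP-D3(BJ)/6-31G(d)//B3LYP-D3(BJ)/def2-SVP in the gas phase.

That leaves the shifts of the barrier against the geometry's own level, in the same order of levels. You find that, in electronic energy in the gas phase, the change from B3LYP-D3(BJ)/def2-SVP to B3LYP/6-31G(d)//B3LYP-D3(BJ)/def2-SVP raises the barrier, counted from the separated molecules, by 10.7 kcal/mol. For the remaining level, in electronic energy in the gas phase, the change from B3LYP-D3(BJ)/def2-SVP to B3LYP-D3(BJ)/6-31G(d)//B3LYP-D3(BJ)/def2-SVP moves the barrier, counted from the separated molecules, by 0.7 kcal/mol, which counts as about the same.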